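I start with what is drawn. `O=[C:6]=[CH:5]Br.FC[CH:1]=[O:2]>>O=[C:6]1[C@H:5](Br)[C@@H:1](CF)[O:2]1` takes `O=[C:6]=[CH:5]Br` and `[O:2]=[CH:1]CF` to `O=[C:6]1[O:2][C@H:1](CF)[C@H:5]1Br`. C5 carries a bromine and a hydrogen, and it is double-bonded to C6. C6 carries no hydrogen. It is double-bonded to C5 on one side and to its own oxygen on the other. That oxygen is still a carbonyl oxygen in the product. In the other partner, C1 carries a hydrogen and a fluoromethyl group, and it is double-bonded to O2. The bromine stands directly on C5. The fluorine stands one carbon away from C1.

Now the product. It holds a four-membered ring. I walk round it: C5, C1, O2, C6, and back to C5. Two bonds form: C5-C1 and C6-O2. C5-C6 drops to a single bond. C1-O2 drops to a single bond. I check the neighbours. C6 ends with its oxygen, C5 and O2. C1 ends with its hydrogen, the fluoromethyl carbon, C5 and O2. C5 ends with its hydrogen, the bromine, C1 and C6. The bookkeeping closes, and I move on.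

What is open? Where does the transition state lie on the path? How high is the barrier? Do the two new bonds change together or one after the other? How many stages does the path have?

I need my conventions in place: energies are given in electronic energy at B3LYP-D3(BJ)/def2-SVP in the gas phase, unless something else is named, and a barrier is counted from the complex of the two partners. Also, the bond orders are of Wiberg's kind, in the IAO basis and the charges are IAO charges.

I take a point on the path and look at the two new contacts, C5-C1 and C6-O2. At 26% of the stretch of the path in which the bonds change the electronic energy at B3LYP-D3(BJ)/def2-SVP in the gas phase is 21.5 kcal/mol above the complex of the two partners, with C5-C1 at 2.36 Å (bond order 0.24), C6-O2 at 1.82 Å (0.38).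

Next I look for the summit of the energy. The transition state lies at 28% of the stretch of the path in which the bonds change. Judged by how far the bond changes have come, the transition state is early.

How high is that summit? The climb comes out as a barrier of 21.7 kcal/mol in electronic energy above the complex of the two partners at B3LYP-D3(BJ)/def2-SVP in the gas phase. Beside it stands a barrier of 24.3 kcal/mol in electronic energy above the complex of the two partners at ωB97M-V/def2-TZVP//B3LYP-D3(BJ)/def2-SVP in the gas phase.

Now I take each new bond on its own. C5-C1 is half changed at 40% of the stretch of the path in which the bonds change. C6-O2 is half changed at 33% of that stretch.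

I turn to the product side of the path and read the same two contacts there. At 76% of the stretch of the path in which the bonds change the electronic energy at B3LYP-D3(BJ)/def2-SVP in the gas phase is 3.0 kcal/mol below the complex of the two partners, with C5-C1 at 1.69 Å (bond order 0.90), C6-O2 at 1.40 Å (0.94).

One question is left, the number of stages. The path has a single stage.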